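Question: for the addition `CC(=O)[CH:3]=[N+:1]=[N-:4].C[C:5](CO)=[CH2:9]>>CC(=O)[C@H:3]1[N:1]=[N:4][C@@:5](C)(CO)[CH2:9]1`, what would somebody who sees only the structures say about the barrier, the lengths of the two forming bonds and the position of the transition state, and what does the calculation say on each point?

The forecaster thought at once of a dipole closing onto a double bond. As drawn, C3-C9 forms and N4-C5 forms, and the product holds a ring of five atoms made of C3, N1, N4, C5 and C9. To fix the names, partner A is `CC(=O)[CH:3]=[N+:1]=[N-:4]`, which bears N1, C3 and N4, and partner B is `[CH2:9]=[C:5](C)CO`, which bears C5 and C9.

The forecaster reasoned that the acetyl group draws electron density out of the dipole, and so mistook C3 for its more electrophilic end, though in a diazo compound that carbon is the nucleophilic end. It reasoned that the methyl and hydroxymethyl groups on C5 push density toward C9, so that C9 should be the nucleophilic end of the alkene. From that pairing the forecaster expected the carbon-carbon contact to be the more advanced of the two at the transition state. The forecaster argued that N4 has to reach a carbon atom that already carries two groups, and that the orbital match should be weaker there. The nitrogen-carbon contact was therefore expected to stay clearly the longer one. For the barrier, the forecaster judged that the alkene is not activated electronically, and that a complex of the two molecules would have to be loosened on the way up. The cost of ordering two molecules was expected to come on top of that. With both contacts still long but one of them further on, the forecaster pictured a transition state in the middle of the path.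

Now the calculation, beginning with the geometry. At the saddle point the reacting atoms form a ring of five atoms, with the acetyl carbonyl group s-trans to the C3-N1 bond, and there is a single imaginary frequency of 474i cm-1. The optimised structure has a C3-C9 distance of 2.23 Å at the transition state. The forecast of 2.20 Å for C3-C9 came out 0.03 Å too short, which counts as a hit. The other new contact shows an N4-C5 distance of 2.26 Å. On this second length, the forecast of 2.55 Å for N4-C5 came out 0.29 Å too long.

The next question is how far the bonds have come. A word on definitions: bond orders are Wiberg bond orders in the IAO basis and charges are IAO charges, at B3LYP-D3(BJ)/def2-SVP. By that count C3-C9 stands at 36% of its change in bond order at the transition state, and N4-C5 stands at 31% of its change in bond order. On average the two forming bonds stand at 34% of their change in bond order. As to where the saddle point lies on the path, the blind forecast that the transition state would be central does not hold: the saddle point is early.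

What remains is the height of the climb. The convention for energies is this: unless something else is named, an energy here is a free energy (harmonic, 1 M) at ωB97M-V/def2-TZVP on geometries from B3LYP-D3(BJ)/def2-SVP in the gas phase, and a barrier is counted from the complex of the two partners. The calculation finds a barrier in free energy (harmonic, 1 M) above the complex of the two partners at ωB97M-V/def2-TZVP//B3LYP-D3(BJ)/def2-SVP in the gas phase that comes to 27.6 kcal/mol. Against that number, the blind forecast of 27.0 kcal/mol for the barrier in free energy (harmonic, 1 M) above the complex of the two partners at ωB97M-V/def2-TZVP//B3LYP-D3(BJ)/def2-SVP in the gas phase came out 0.6 kcal/mol too low, which counts as a hit.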